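How high is the barrier for `CCOC(=O)C[S:4]C.C[CH:3](C)[Br:6]>>CCOC(=O)C[S@@+:4](C)[CH:3](C)C.[Br-:6]`, and what does its transition state look like?

The forecaster's first thought was of a neutral sulfur that would attack C3 and push bromide away. It reasoned that the ester group beyond the methylene would weaken S4 as a nucleophile to some degree, and that the sulfur would still stay soft and polarisable. The drawing also shows two methyl groups on C3. The forecaster expected them to stand in the path of S4 and to raise the barrier. It also expected them to support the positive charge on C3. The forecaster reasoned that C3-Br6 would stretch a long way as a result. The forecaster pictured a nearly trigonal C3 held between two long contacts. The forecaster guessed a figure for each of those two lengths and a figure for the barrier. The forecaster concluded that this transition state would be late.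

Now let us go through the step itself. The step drawn here, read from left to right, is a bimolecular alkylation of a sulfide by an alkyl halide to a sulfonium salt. Partner A is `CCOC(=O)C[S:4]C`, which bears S4, and partner B is `C[CH:3](C)[Br:6]`, which bears C3 and Br6. As drawn, S4 carries a methyl group and a methylene that leads to the ester group, and it ends up with three carbon neighbours and a positive charge. S4-C3 forms, C3-Br6 breaks, and bromine leaves as bromide.

Take the two bonds one at a time, beginning with the one that breaks. The path opens with C3-Br6 at 2.03 Å at the reactant end of the path, and the saddle point has C3-Br6 at 2.74 Å at the transition state. On this bond, the forecast of 2.55 Å for C3-Br6 was 0.19 Å too short.

Now turn to the sulfur side. The optimised product has S4-C3 at 1.87 Å at the product end of the path. The saddle point has S4-C3 at 2.65 Å at the transition state. The forecast of 2.40 Å for S4-C3 was 0.25 Å too short.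

The next question is how far each bond has come. Bond orders are Wiberg bond orders in the IAO basis and charges are IAO charges, at B3LYP-D3(BJ)/ma-def2-SVP (with p functions on hydrogen). The saddle point carries a bond order of 0.28 for S4-C3 at the transition state and a bond order of 0.33 for C3-Br6. S4-C3 has covered 31% of the way to its product bond order, and C3-Br6 has covered 64% of the way to its product bond order. On average the two forming and breaking bonds stand at 48% of their change in bond order, and the calculation gives a synchronicity of 0.65 at the transition state. As for the look of the saddle point, the blind forecast that the transition state would be late does not hold: the saddle point is central.

Next, follow the charge as it moves. The bromine carries -0.19 e on Br6 at the reactant end of the path and -0.74 e on Br6 at the transition state. Partner A has given up 0.23 e of charge at the transition state, and partner B has taken up 0.23 e of charge at the transition state.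

That leaves the energies. Here, the level is ωB97M-V/def2-TZVP//B3LYP-D3(BJ)/ma-def2-SVP (with p functions on hydrogen) in a conductor-like polarizable continuum model of acetonitrile and the energies are given in electronic energy, unless something else is named; a barrier is counted from the complex of the two partners; the geometries were optimised in that medium too. Between the two ends of the path the calculation gives a -5.7 kcal/mol reaction energy in electronic energy between the minima at the two ends of the path at ωB97M-V/def2-TZVP//B3LYP-D3(BJ)/ma-def2-SVP (with p functions on hydrogen) in a conductor-like polarizable continuum model of acetonitrile. A first figure for the climb is a 16.8 kcal/mol barrier in electronic energy above the complex of the two partners at B3LYP-D3(BJ)/ma-def2-SVP (with p functions on hydrogen) in a conductor-like polarizable continuum model of acetonitrile. The climb can be split into distortion and interaction. The 0.2 kcal/mol of electronic energy to distort partner A, the 22.4 kcal/mol of electronic energy to distort partner B and the electronic interaction energy of -9.4 kcal/mol between them add up to the barrier of 13.2 kcal/mol in electronic energy above the separated molecules at B3LYP-D3(BJ)/ma-def2-SVP (with p functions on hydrogen) in a conductor-like polarizable continuum model of acetonitrile. One caution: in a basis of this size each partner borrows the other's basis functions once the two are close, which lowers the complex and the transition state by a few kcal/mol against the separated molecules (basis-set superposition). The medium has its own share in the picture. Going from the gas phase to a conductor-like polarizable continuum model of acetonitrile at B3LYP-D3(BJ)/ma-def2-SVP (with p functions on hydrogen), both on the geometries optimised in a conductor-like polarizable continuum model of acetonitrile, in electronic energy, lowers the barrier, counted from the separated molecules, by 11.3 kcal/mol. Finally, the height you asked about is a 23.1 kcal/mol barrier in electronic energy above the complex of the two partners at ωB97M-V/def2-TZVP//B3LYP-D3(BJ)/ma-def2-SVP (with p functions on hydrogen) in a conductor-like polarizable continuum model of acetonitrile. The blind forecast of 24.0 kcal/mol for the barrier in electronic energy above the complex of the two partners at ωB97M-V/def2-TZVP//B3LYP-D3(BJ)/ma-def2-SVP (with p functions on hydrogen) in a conductor-like polarizable continuum model of acetonitrile was 0.9 kcal/mol too high, which counts as a hit.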